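A: Start from `O=[C:4]([CH3:8])[CH2:6]CO`. C4 is the carbonyl carbon; it carries the methyl carbon C8 on one side and C6 on the other. C6 is a methylene carbon that bears H6 and a hydroxymethyl group.

B: And the products?

A: Methane, `[CH4:8]`, and the ketene `O=[C:4]=[CH:6]CO`. The methyl group leaves C4 and takes H6 with it. Read as bonds: C8-C4 breaks, C6-H6 breaks, C8-H6 forms, and C4-C6 rises to a double bond.

B: So H6 has to travel from C6 to a carbon that is two bonds away. What does that make of the reacting atoms at the saddle point?

A: C4, C6, H6 and C8 form a ring of four atoms there. The oxygen on C4 and the hydroxymethyl group on C6 stay outside that ring.

B: Where do the geometries come from?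

A: The saddle point and the minima on both sides were optimised at B3LYP-D3(BJ)/def2-SVP. Every other level is a single point on those structures.

B: Then two things are open. How high is the climb to that four-membered arrangement? And how does the number depend on the level named with it?

A: The convention before any number: what follows is electronic energy at B3LYP-D3(BJ)/def2-SVP in the gas phase wherever nothing else is named, with each barrier counted from the minimum at the reactant end of the path.

B: Take the shifts before the barriers. Begin with the same level minus its dispersion term.

A: For that pair, in electronic energy in the gas phase, the change from B3LYP-D3(BJ)/def2-SVP to B3LYP/def2-SVP//B3LYP-D3(BJ)/def2-SVP moves the barrier, counted from the minimum at the reactant end of the path, by 0.2 kcal/mol, which counts as about the same.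

B: Next a different functional with the triple-zeta basis set.

A: There, in electronic energy in the gas phase, the change from B3LYP-D3(BJ)/def2-SVP to M06-2X/def2-TZVP//B3LYP-D3(BJ)/def2-SVP moves the barrier, counted from the minimum at the reactant end of the path, by 0.1 kcal/mol, which counts as about the same.

B: And the remaining level, in that same basis set?

A: For this one, in electronic energy in the gas phase, the change from B3LYP-D3(BJ)/def2-SVP to ωB97M-V/def2-TZVP//B3LYP-D3(BJ)/def2-SVP raises the barrier, counted from the minimum at the reactant end of the path, by 1.4 kcal/mol.

B: Now the barriers themselves, in the same order of levels.

A: Beginning with the geometry's own level, on the geometries optimised at B3LYP-D3(BJ)/def2-SVP, the saddle point's and those of the minima on both sides, the barrier in electronic energy above the minimum at the reactant end of the path in the gas phase comes to 89.9 kcal/mol at B3LYP-D3(BJ)/def2-SVP, 89.7 kcal/mol at B3LYP/def2-SVP, 90.1 kcal/mol at M06-2X/def2-TZVP and 91.3 kcal/mol at ωB97M-V/def2-TZVP.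

B: What about the other end of the path, methane and the ketene against the hydroxy ketone?

A: The geometry's own level gives a 29.5 kcal/mol reaction energy in electronic energy between the minima at the two ends of the path at B3LYP-D3(BJ)/def2-SVP in the gas phase. With the dispersion term left out, the calculation finds a 27.6 kcal/mol reaction energy in electronic energy between the minima at the two ends of the path at B3LYP/def2-SVP//B3LYP-D3(BJ)/def2-SVP in the gas phase.

B: And the two single points in the triple-zeta basis set?

A: One yields a 28.5 kcal/mol reaction energy in electronic energy between the minima at the two ends of the path at M06-2X/def2-TZVP//B3LYP-D3(BJ)/def2-SVP in the gas phase. The other comes out as a 28.9 kcal/mol reaction energy in electronic energy between the minima at the two ends of the path at ωB97M-V/def2-TZVP//B3LYP-D3(BJ)/def2-SVP in the gas phase.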